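Question: which bonds change when each of two molecules falls apart into two fragments, and what does the calculation find for the two reactions side by side?

`C1[O:1][C@H:6]1[CH2:12][CH:10]=[O:2]>>C1[O+:1]=[C-:6]1.[OH:2][CH:10]=[CH2:12]` is the first reaction and `C=[CH:4][NH:14][NH:11][NH2:9]>>[H]/[N:14]=[N:11]\[H].C=[CH:4][NH2:9]` is the second reaction. Each drawing has one molecule on the left and two on the right.

The first reaction starts from `C1[O:1][C@H:6]1[CH2:12][CH:10]=[O:2]`. It is an epoxide that carries an aldehyde on a side chain. The three-membered ring is made of the oxygen O1, the carbon C6 and an unlabelled methylene carbon. C6 also bears the hydrogen H6 and the side-chain methylene C12. C12 is bonded to the aldehyde carbon C10, and C10 holds the carbonyl oxygen O2 by a double bond. Counted off the drawing, the molecule has six bonds to hydrogen: two on the ring methylene, one on C6, two on C12 and one on C10.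

One bond forms and two break. O2-H6 forms, C6-H6 breaks and C12-C6 breaks. H6 leaves C6 and ends on the carbonyl oxygen, while the side chain comes away from the ring. Three other bonds change their order in the drawing. C6-O1 rises to a double bond, O2-C10 drops to a single bond and C10-C12 rises to a double bond. At the saddle point five of the six named atoms form a ring, namely O2, C10, C12, C6 and H6. O1 stands outside that ring.

On the right stand `C1[O+:1]=[C-:6]1` and `[OH:2][CH:10]=[CH2:12]`. The former keeps the three-membered ring, now with a double bond between O1 and C6, a formal positive charge on O1 and a formal negative charge on C6. The latter is an enol: a hydroxyl group, made of O2 and the former H6, on a double bond between C10 and C12. The carbonyl group of the start is gone, and a hydroxyl group and two formal charges are new.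

All barriers here stand at ωB97M-V/def2-TZVP on geometries from B3LYP-D3(BJ)/def2-SVP in the gas phase; each barrier is counted from the minimum at the reactant end of the path. Temperature 298.15 K; zero-point and thermal terms from a frequency calculation at B3LYP-D3(BJ)/def2-SVP. The first reaction's barrier in kcal/mol: electronic energy 75.1; with zero-point energy 71.1; enthalpy 71.1; free energy (harmonic, 1 atm) 71.3; free energy (low modes after Grimme, 1 M) 71.1.

The second reaction starts from `C=[CH:4][NH:14][NH:11][NH2:9]`. A vinyl group sits on one end of a chain of three nitrogen atoms. The vinyl carbon C4 bears one hydrogen and is bonded to N14; N14 is bonded to N11, and N11 to the terminal amino nitrogen N9. N14 and N11 carry one hydrogen each, N9 carries two and the vinyl group three: seven bonds to hydrogen.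

Again one bond forms and two break. N9-C4 forms, N14-C4 breaks and N11-N9 breaks. N11-N14 rises to a double bond. The reacting atoms C4, N14, N11 and N9 make up a ring of four at the saddle point. C4 gives up N14 and takes N9, and the two nitrogens in between leave. The products are `[H]/[N:14]=[N:11]\[H]` and `C=[CH:4][NH2:9]`. The former is diazene, N14 and N11 joined by a double bond, each with the hydrogen that it had at the start. The latter is an enamine: the vinyl group, untouched, with the amino group of N9 on C4. Every hydrogen stands at the end on the atom that held it at the start.

For the second reaction, in kcal/mol: 74.2 in electronic energy, 72.1 with zero-point energy, 71.7 as an enthalpy, 72.8 as a free energy (harmonic, 1 atm), 72.7 as a free energy (low modes after Grimme, 1 M). Moving the standard state from 1 atm to 1 M leaves both free-energy barriers as they are: in each reaction one species goes in and one saddle point comes out. The low modes' treatment after Grimme moves the first reaction's barrier by -0.2 and the second's by -0.1 kcal/mol in the last step, apart from the standard state.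

Side by side, in the first reaction a hydrogen is among the atoms whose bonds form or break, in the second reaction none is; both start from one molecule and end as more than one. The drawings show further likenesses. In each, one bond forms and two break, a ring is passed at the saddle point, and one fragment is a vinyl compound with a heteroatom on the double bond, a hydroxyl group in one case and an amino group in the other. They show unlikenesses too. The first reaction has carbon, oxygen and hydrogen in its changing bonds, builds its carbon-carbon double bond anew, and gives a ring fragment with formal charges. The second reaction has its vinyl group from the start, changes bonds among nitrogen and carbon, and gives two fragments free of formal charges.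

H6 goes from carbon to oxygen, and the first reaction's zero-point step, -4.0 kcal/mol, lies between the first and the last tenth of the 345 reactions from one molecule, where a hydrogen goes from carbon to oxygen: median -4.1, first and last tenth -5.2 and -2.9 kcal/mol. For the ring of four made up of C4, N14, N11 and N9, the second reaction's zero-point step, -2.1 kcal/mol, lies between the first and the last tenth of the 2,894 reactions from one molecule with no hydrogen among the atoms whose bonds form or break, whose changing bonds close a ring of four: median -1.9, first and last tenth -3.3 and -0.8 kcal/mol. Hydrogen transfer on one side, nitrogen shift on the other: adding zero-point energy moves the first reaction's barrier by -4.0 and the second reaction's by -2.1 kcal/mol: the first reaction's step is the lower by 1.9 kcal/mol. C6-H6 is the bond to hydrogen that breaks, and above 2,500 cm-1 the first reaction has six modes in the reactant and five at the saddle point, the second seven and seven; in both the first count equals the number of bonds to hydrogen atoms. In the nitrogen chain every bond to hydrogen stays in place, and the modes above 2,500 cm-1 move the first reaction's barrier by -3.6 and the second's by -0.8 kcal/mol: the first reaction's part is the lower by 2.8 kcal/mol; all other modes together move the first's by -0.4 and the second's by -1.3 kcal/mol. As in 78 of 100 pairs of this kind, the reaction with a hydrogen among the atoms whose bonds form or break has the lower zero-point step. The modes above 2,500 cm-1 are the stretches of the bonds to hydrogen; in the first reaction the hydrogen whose bond breaks has no such stretch at the saddle point, and that stretch's zero-point energy comes off the barrier. Across the hydrogen transfer and the nitrogen shift, the two barriers, within 1.0 kcal/mol of each other in electronic energy, lie 1.6 kcal/mol apart in free energy (low modes after Grimme, 1 M), the second reaction's the higher.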